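Let us put the step on the board: `Clc1cccc([C:5]([C:2]2=[C:3]([CH3:1])CCC2)=[O:6])c1>>Clc1cccc(/[C:5](=[C:2]2\CCC[C:3]2=[CH2:1])[OH:6])c1`.

The bonds to make and break come first. H1-O6 forms and H1-C1 breaks, so the hydrogen H1 leaves the methyl carbon C1 and ends up on the carbonyl oxygen O6. Around that hydrogen the drawing rearranges as well: C1-C3 rises to a double bond, C3-C2 drops to a single bond, C2-C5 rises to a double bond and C5-O6 drops to a single bond. C2 and C3 belong to a five-membered carbon ring, and C5 carries a benzene ring with a chlorine meta to it. As drawn, from left to right, this step is a [1,5] sigmatropic shift of hydrogen from a methyl group, cis to the carbonyl group, to the oxygen of an enone or enal, giving a dienol.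

We have one set of structures to work with: the saddle point and the minima on both sides are optimised at B3LYP-D3(BJ)/def2-SVP in the gas phase, and each other level is a single point on those geometries. Our questions are plain. How high is the saddle point above the reactant at each level? What is the reaction energy at each? And how far does each barrier lie from the barrier at the geometry's own level?

Before we write anything down, we fix the convention for the board. Unless something else is named, an energy here is an electronic energy at B3LYP-D3(BJ)/def2-SVP in the gas phase and a barrier is counted from the reactant at its lowest located minimum.

We start with the geometry's own level, which gives a 28.4 kcal/mol barrier at B3LYP-D3(BJ)/def2-SVP in the gas phase, in electronic energy, above the reactant at its lowest located minimum. Keeping the structures, we turn to the single points, and the first of them comes out as a 26.8 kcal/mol barrier at PBE0-D3(BJ)/def2-SVP//B3LYP-D3(BJ)/def2-SVP in the gas phase, in electronic energy, above the reactant at its lowest located minimum. Under it we write a 33.5 kcal/mol barrier at M06-2X/6-31G(d)//B3LYP-D3(BJ)/def2-SVP in the gas phase, in electronic energy, above the reactant at its lowest located minimum. Beside that one goes a 31.3 kcal/mol barrier at M06-2X/def2-TZVP//B3LYP-D3(BJ)/def2-SVP in the gas phase, in electronic energy, above the reactant at its lowest located minimum. The final entry for the saddle point is a 32.8 kcal/mol barrier at ωB97X-D/6-311+G(d,p)//B3LYP-D3(BJ)/def2-SVP in the gas phase, in electronic energy, above the reactant at its lowest located minimum.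

Now the product end of the path. The geometry's own level gives a reaction energy of 12.3 kcal/mol at B3LYP-D3(BJ)/def2-SVP in the gas phase, in electronic energy, between the reactant and the product, each at its lowest located minimum. The first single point gives a reaction energy of 12.0 kcal/mol at PBE0-D3(BJ)/def2-SVP//B3LYP-D3(BJ)/def2-SVP in the gas phase, in electronic energy, between the reactant and the product, each at its lowest located minimum. Next on the board we have a reaction energy of 15.1 kcal/mol at M06-2X/6-31G(d)//B3LYP-D3(BJ)/def2-SVP in the gas phase, in electronic energy, between the reactant and the product, each at its lowest located minimum. Beside it stands a reaction energy of 10.8 kcal/mol at M06-2X/def2-TZVP//B3LYP-D3(BJ)/def2-SVP in the gas phase, in electronic energy, between the reactant and the product, each at its lowest located minimum. The row closes with a reaction energy of 14.4 kcal/mol at ωB97X-D/6-311+G(d,p)//B3LYP-D3(BJ)/def2-SVP in the gas phase, in electronic energy, between the reactant and the product, each at its lowest located minimum.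

Last, we set each barrier against the one at the geometry's own level, taking the levels in the same order. With B3LYP-D3(BJ)/def2-SVP as the reference, PBE0-D3(BJ)/def2-SVP//B3LYP-D3(BJ)/def2-SVP gives a barrier, counted from the reactant at its lowest located minimum, that is 1.6 kcal/mol lower, in electronic energy in the gas phase. For the next line, with B3LYP-D3(BJ)/def2-SVP as the reference, M06-2X/6-31G(d)//B3LYP-D3(BJ)/def2-SVP gives a barrier, counted from the reactant at its lowest located minimum, that is 5.1 kcal/mol higher, in electronic energy in the gas phase. On the line below, with B3LYP-D3(BJ)/def2-SVP as the reference, M06-2X/def2-TZVP//B3LYP-D3(BJ)/def2-SVP gives a barrier, counted from the reactant at its lowest located minimum, that is 2.9 kcal/mol higher, in electronic energy in the gas phase. And on the final line, with B3LYP-D3(BJ)/def2-SVP as the reference, ωB97X-D/6-311+G(d,p)//B3LYP-D3(BJ)/def2-SVP gives a barrier, counted from the reactant at its lowest located minimum, that is 4.4 kcal/mol higher, in electronic energy in the gas phase.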